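Begin with what you can read off the drawing, here for the difluoromethyl member: `CC[N+:7](=[CH2:8])[O-:2].C[C:9]#[C:6]C(F)F>>CC[N:7]1[CH2:8][C:9](C)=[C:6](C(F)F)[O:2]1`. In the nitrone, N7 carries an ethyl group and O2, and C8 is the methylene end. In the alkyne, C9 bears a methyl group and C6 bears the difluoromethyl group. Two bonds form, C8-C9 and O2-C6. The product `CCN1CC(C)=C(C(F)F)O1` is a ring of five atoms.

Now the one change. In the other member the alkyne is `C[C:9]#[C:6]CC#N`, with the cyanomethyl group on C6 in place of the difluoromethyl group. Where does the change sit? On C6 itself, an atom that gains a bond.

What would you guess from the structures alone? The forecaster reasoned that the step would be paced by the alkyne's willingness to accept electron density. It reasoned that the cyano group would pull only inductively from one carbon away. It thought that the two fluorines would pull harder from the carbon bonded directly to C6. It argued that the carbon-fluorine antibonding orbitals would also accept density from the alkyne. It judged that the two groups would differ only slightly in size near the forming carbon-oxygen bond. It reasoned that a saturated spacer would damp the effect on the barrier. The forecaster expected the difluoromethyl member to have the lower barrier and guessed a figure for the gap.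

How high are the barriers? The setting, unless another is named: electronic energy, ωB97M-V/def2-TZVP//B3LYP-D3(BJ)/def2-SVP, the gas phase, with a barrier measured from the complex of the two partners. The blind forecast that the difluoromethyl member would have the lower barrier holds: the barrier in electronic energy above the complex of the two partners at ωB97M-V/def2-TZVP//B3LYP-D3(BJ)/def2-SVP in the gas phase for the cyanomethyl member, 19.6 kcal/mol, is higher than that for the difluoromethyl member, 18.0 kcal/mol. As to the margin, the blind forecast of 1.2 kcal/mol for the gap by which the difluoromethyl member would lie below the other, both barriers taken in electronic energy above the complex of the two partners at ωB97M-V/def2-TZVP//B3LYP-D3(BJ)/def2-SVP in the gas phase, came out 0.4 kcal/mol too small, which counts as a hit. Keep this difference in mind as you turn to the transition states: the barrier in electronic energy above the complex of the two partners at ωB97M-V/def2-TZVP//B3LYP-D3(BJ)/def2-SVP in the gas phase of the difluoromethyl member lies 1.6 kcal/mol below that of the cyanomethyl member.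

Open those transition states now. By bond order is meant the Wiberg bond order in the IAO basis, by charge the IAO charge, at B3LYP-D3(BJ)/def2-SVP. How far has the step come at the saddle point? The transition state is early in both members. The group stands on C6. The bond to ask about at once is O2-C6, then C8-C9. The two members are about the same in the C8-C9 distance, the O2-C6 distance, the charge on C8 and the charge on O2, all at the transition state.

Now look at C6, the atom that bears the group: the charge on C6 at the transition state of the cyanomethyl member, 0.00 e, is more positive than that at the transition state of the difluoromethyl member, -0.05 e. And its partner in the triple bond? On C9, the charge on C9 at the transition state of the cyanomethyl member, -0.08 e, is more negative than that at the transition state of the difluoromethyl member, -0.05 e.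

Where does the step end? The reaction energy in electronic energy between the minima at the two ends of the path at ωB97M-V/def2-TZVP//B3LYP-D3(BJ)/def2-SVP in the gas phase for the cyanomethyl member, -43.7 kcal/mol, and that for the difluoromethyl member, -43.2 kcal/mol, are about the same.

Finally, set two further barriers beside those you have seen, and judge for yourself how far the effect hangs on the method. The cyanomethyl member has a 16.7 kcal/mol barrier in electronic energy above the complex of the two partners at B3LYP-D3(BJ)/def2-SVP in the gas phase for the cyanomethyl member. The difluoromethyl member has a 14.8 kcal/mol barrier in electronic energy above the complex of the two partners at B3LYP-D3(BJ)/def2-SVP in the gas phase for the difluoromethyl member.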